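Two bonds have to be made in `O=c1o[cH:9][cH:8][cH:4][cH:5]1.COB(OC)[C:2]#[CH:7]>>COB(OC)[C:2]1=[CH:7][C@@H:9]2OC(=O)[C@H:5]1[CH:4]=[CH:8]2`, C5-C2 and C9-C7, and the drawing has none to break outright. As drawn, from left to right, this step is a Diels-Alder reaction of a 2-pyrone with an alkyne.

In the pyrone, C5 and C9 are the two ends of the carbon chain C5, C4, C8, C9; C5 is bonded to the carbonyl carbon and C9 to the ring oxygen. On the other partner, C2 carries the boron atom with its two methoxy groups, and C7 carries a hydrogen. In the product, C4-C8 rises to a double bond, while C5-C4 and C8-C9 each drop to a single bond. C2-C7 is a triple bond on the left of the arrow and a double bond on the right. The carbonyl carbon and the ring oxygen remain as a bridge between C5 and C9, and the new carbocycle runs C2, C7, C9, C8, C4, C5.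

The saddle point between these two sides and the minima around it were optimised at B3LYP-D3(BJ)/def2-SVP, and each further level discussed here is a single point on those geometries. The discussion covers this one saddle point and the two ends of its path. How high is the barrier at each level, and what does the reaction energy come to? How far does each barrier stand from the one at the level of the geometry?

What follows is electronic energy at B3LYP-D3(BJ)/def2-SVP in the gas phase, with each barrier counted from the separated molecules, wherever nothing else is named. The reference for this case is a barrier of 14.7 kcal/mol in electronic energy above the separated molecules at B3LYP-D3(BJ)/def2-SVP in the gas phase. The first single point brings a barrier of 13.8 kcal/mol in electronic energy above the separated molecules at B3LYP-D3(BJ)/6-31G(d)//B3LYP-D3(BJ)/def2-SVP in the gas phase. The second returns a barrier of 18.7 kcal/mol in electronic energy above the separated molecules at M06-2X/6-311+G(d,p)//B3LYP-D3(BJ)/def2-SVP in the gas phase. For the third, the calculation has a barrier of 20.3 kcal/mol in electronic energy above the separated molecules at M06-2X/def2-TZVP//B3LYP-D3(BJ)/def2-SVP in the gas phase. The series closes with a barrier of 22.0 kcal/mol in electronic energy above the separated molecules at ωB97X-D/def2-TZVP//B3LYP-D3(BJ)/def2-SVP in the gas phase.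

Now the product end of the path, with the levels in the same order. The reference here is a reaction energy that comes to -32.4 kcal/mol in electronic energy between the separate, relaxed molecules of the two sides at B3LYP-D3(BJ)/def2-SVP in the gas phase. The first single point yields a reaction energy that comes to -32.8 kcal/mol in electronic energy between the separate, relaxed molecules of the two sides at B3LYP-D3(BJ)/6-31G(d)//B3LYP-D3(BJ)/def2-SVP in the gas phase. The second has a reaction energy that comes to -32.5 kcal/mol in electronic energy between the separate, relaxed molecules of the two sides at M06-2X/6-311+G(d,p)//B3LYP-D3(BJ)/def2-SVP in the gas phase. The third provides a reaction energy that comes to -30.1 kcal/mol in electronic energy between the separate, relaxed molecules of the two sides at M06-2X/def2-TZVP//B3LYP-D3(BJ)/def2-SVP in the gas phase. The series closes with a reaction energy that comes to -31.8 kcal/mol in electronic energy between the separate, relaxed molecules of the two sides at ωB97X-D/def2-TZVP//B3LYP-D3(BJ)/def2-SVP in the gas phase.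

What remains is the distance of each barrier from the reference, once more in the same order of levels. From B3LYP-D3(BJ)/def2-SVP to B3LYP-D3(BJ)/6-31G(d)//B3LYP-D3(BJ)/def2-SVP the barrier, counted from the separated molecules, moves by 0.9 kcal/mol: the two values count as about the same; both barriers are in electronic energy in the gas phase. For the second single point, from B3LYP-D3(BJ)/def2-SVP to M06-2X/6-311+G(d,p)//B3LYP-D3(BJ)/def2-SVP the barrier, counted from the separated molecules, rises by 4.0 kcal/mol; both barriers are in electronic energy in the gas phase. For the third, from B3LYP-D3(BJ)/def2-SVP to M06-2X/def2-TZVP//B3LYP-D3(BJ)/def2-SVP the barrier, counted from the separated molecules, rises by 5.6 kcal/mol; both barriers are in electronic energy in the gas phase. For the last, from B3LYP-D3(BJ)/def2-SVP to ωB97X-D/def2-TZVP//B3LYP-D3(BJ)/def2-SVP the barrier, counted from the separated molecules, rises by 7.3 kcal/mol; both barriers are in electronic energy in the gas phase.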